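The azomethine ylide `CC(C)/[CH:6]=[N+:9](/C)[CH2-:5]` has two carbon ends on its central nitrogen N9, which also bears a methyl group. C5 is a methylene end with a formal negative charge. C6 bears an isopropyl group and one hydrogen, and it is double-bonded to the positively charged N9. The alkyne `C[C:8]#[C:7]Br` has two unlike ends as well: C7 bears bromine, and C8 bears a methyl group.

Each end of the ylide must bond to one alkyne carbon, and two pairings are open. One pairing is drawn as `CC(C)/[CH:6]=[N+:9](/C)[CH2-:5].C[C:8]#[C:7]Br>>CC(C)[C@H:6]1[N:9](C)[CH2:5][C:8](C)=[C:7]1Br`. There C6-C7 forms and C5-C8 forms, and the product `C[C:8]1=[C:7](Br)[C@@H:6](C(C)C)[N:9](C)[CH2:5]1` has bromine on the ring carbon next to the isopropyl-bearing C6. This is the bromo-bearing carbon at substituted carbon path. The other pairing is drawn as `CC(C)/[CH:6]=[N+:9](/C)[CH2-:5].C[C:8]#[C:7]Br>>CC(C)[C@H:6]1[N:9](C)[CH2:5][C:7](Br)=[C:8]1C`. There C6-C8 forms and C5-C7 forms, and the product `C[C:8]1=[C:7](Br)[CH2:5][N:9](C)[C@@H:6]1C(C)C` has bromine on the ring carbon next to the methylene carbon C5. This is the bromo-bearing carbon at unsubstituted carbon path. On each path two bonds form and a five-membered ring closes around N9. C6-N9 drops to a single bond, and the triple bond of the alkyne becomes a double bond.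

The forecaster reasoned that C5 would carry the bulk of the negative charge and be the nucleophilic end. The forecaster thought that the inductive pull of bromine would make C7 the natural landing site for that end. The forecaster argued that the methyl group on C8 would make that carbon the less electrophilic one. The forecaster reasoned that bromine beside the isopropyl-bearing C6 would raise the barrier. The forecaster expected that the path placing bromine at the unsubstituted carbon would have the lower barrier.

The level is ωB97M-V/def2-TZVP//B3LYP-D3(BJ)/def2-SVP in the gas phase, the energies are given in electronic energy and a barrier is counted from the separated molecules, unless something else is named. On the two barriers, the blind forecast that the bromo-bearing carbon at unsubstituted carbon path would have the lower barrier does not hold: the barrier in electronic energy above the separated molecules at ωB97M-V/def2-TZVP//B3LYP-D3(BJ)/def2-SVP in the gas phase on the bromo-bearing carbon at substituted carbon path, 1.0 kcal/mol, and that on the bromo-bearing carbon at unsubstituted carbon path, 1.8 kcal/mol, are about the same.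

The two saddle points can now be followed one at a time. At each transition state the reacting atoms form a ring of five atoms. The bond orders are of Wiberg's kind, in the IAO basis, at B3LYP-D3(BJ)/def2-SVP. For the geometry of the saddle points, C5-C8 at the transition state of the bromo-bearing carbon at substituted carbon path, 2.66 Å, is longer than C6-C7, 2.56 Å. By bond order, C6-C7 has covered 17% of the way to its product bond order at the transition state of the bromo-bearing carbon at substituted carbon path, and C5-C8 has covered 16% of the way to its product bond order. Turning to the other pairing, C5-C7 at the transition state of the bromo-bearing carbon at unsubstituted carbon path, 2.51 Å, is shorter than C6-C8, 2.73 Å. By bond order, C6-C8 has covered 14% of the way to its product bond order at the transition state of the bromo-bearing carbon at unsubstituted carbon path, and C5-C7 has covered 18% of the way to its product bond order.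

Comparing the two paths directly, the barrier in electronic energy above the separated molecules at ωB97M-V/def2-TZVP//B3LYP-D3(BJ)/def2-SVP in the gas phase of the bromo-bearing carbon at unsubstituted carbon path and that of the bromo-bearing carbon at substituted carbon path lie 0.8 kcal/mol apart, which counts as about the same. On that comparison, the bromo-bearing carbon at substituted carbon path and the bromo-bearing carbon at unsubstituted carbon path lie too close to name a winner.

Next comes the balance of the two new bonds within each saddle point. At the transition state of the bromo-bearing carbon at substituted carbon path, C6-C7 and C5-C8 are about equally far along, and at the transition state of the bromo-bearing carbon at unsubstituted carbon path, C5-C7 and C6-C8 are about equally far along. On the position along the reaction coordinate, the transition state is early in both paths.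

The two products are isomers, with the same ring atoms and a different placing of bromine and methyl. For these products, the reaction energy in electronic energy between the separate, relaxed molecules of the two sides at ωB97M-V/def2-TZVP//B3LYP-D3(BJ)/def2-SVP in the gas phase on the bromo-bearing carbon at substituted carbon path, -94.3 kcal/mol, and that on the bromo-bearing carbon at unsubstituted carbon path, -94.0 kcal/mol, are about the same. A last comparison concerns the barriers again: the barrier in electronic energy above the separated molecules at B3LYP-D3(BJ)/def2-SVP in the gas phase on the bromo-bearing carbon at substituted carbon path, -2.1 kcal/mol, and that on the bromo-bearing carbon at unsubstituted carbon path, -1.3 kcal/mol, are about the same.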